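Which bonds have to be made and broken across `C[C:6]1=[C:3](c2cccc(Cl)c2)[CH2:2][C:1](=O)[O:9][CH2:5]1>>C[C:6]([C:3](c1cccc(Cl)c1)=[CH2:2])=[CH2:5].O=[C:1]=[O:9]`? As drawn, from left to right, this step is a retro-hetero-Diels-Alder loss of carbon dioxide from a 3,6-dihydro-2-pyranone to a diene. C2-C1 and C5-O9 are the two bonds that break, and no bond forms between atoms that are unbonded on the left. Among atoms that stay joined, C2-C3 rises to a double bond, C6-C5 rises to a double bond and O9-C1 rises to a double bond, while C3-C6 drops to a single bond.

The left side is one molecule, built on a six-membered ring of five carbons and one oxygen, with an ester group as part of that ring. C1 is the carbonyl carbon of this ester: it carries the oxygen outside the ring, and O9 links it to C5, a methylene carbon. C2 is a second methylene carbon, placed between C1 and C3. C3 and C6 are the two ends of the ring's carbon-carbon double bond. C3 carries a chlorophenyl group, with the chlorine meta to the point of attachment, and C6 carries a methyl group as well as C5.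

The two breaks cut the ring into a fragment of four carbons and a fragment of one carbon and two oxygens. The right side therefore holds two molecules. One is the diene, whose chain runs C2, C3, C6, C5, with a methylene end at C2 and another at C5. The other is carbon dioxide, in which C1 stands between O9 and the former carbonyl oxygen.

Electronic energies in the gas phase are used throughout; the geometries come from B3LYP-D3(BJ)/def2-SVP and stay the same at both levels; a reaction energy is the difference between the separate, relaxed molecules of the two sides. For this step the calculation gives a reaction energy of 4.3 kcal/mol at B3LYP-D3(BJ)/def2-SVP and of -2.3 kcal/mol at B3LYP-D3(BJ)/def2-TZVP; the shift is -6.6 kcal/mol; the two levels give the reaction energy opposite signs. Over 492 counted steps of this class, shifts run from -7.1 kcal/mol to -5.9 kcal/mol in eight cases of ten, with a median of -6.4 kcal/mol; this step, one of those counted, lies inside that span. On a further step of the class, take 6.4 kcal/mol off the value at B3LYP-D3(BJ)/def2-SVP, and the result estimates that step's reaction energy at B3LYP-D3(BJ)/def2-TZVP; 0.7 kcal/mol is the margin, as far as that span reaches from the median; what the margin covers is the shift's spread among the counted steps, not the error of either level. Worked on this step, 4.3 kcal/mol less 6.4 kcal/mol makes -2.1 kcal/mol; the value computed at B3LYP-D3(BJ)/def2-TZVP is -2.3 kcal/mol, 0.2 kcal/mol away, inside the margin. On the same geometries ωB97M-V/def2-TZVP gives this step a reaction energy of +2.8 kcal/mol. Whether the step is uphill or downhill therefore depends on the level.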